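`Fc1cccc([C:5]#[N+:1][S-:8])c1.CC(C)(C)[C:7]#[CH:6]`

Two bonds have to be made here, C5-C7 and S8-C6, and none has to be broken outright; you can find them in the reaction as drawn: `Fc1cccc([C:5]#[N+:1][S-:8])c1.CC(C)(C)[C:7]#[CH:6]>>CC(C)(C)[c:7]1[c:5](-c2cccc(F)c2)[n:1][s:8][cH:6]1`. What are the two molecules? On the left you have `Fc1cccc([C:5]#[N+:1][S-:8])c1`, a chain of three atoms, C5, N1 and S8, with a triple bond between C5 and N1, a positive formal charge on N1 and a negative formal charge on S8. Beside it stands `[CH:6]#[C:7]C(C)(C)C`, a terminal alkyne with its triple bond between C6 and C7.

As drawn, from left to right, this step is a 1,3-dipolar cycloaddition of a nitrile sulfide to an alkyne.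

Now take the reacting atoms one at a time. What does C5 carry? It carries a phenyl ring, bonded directly to C5, with a fluorine atom at the meta position of that ring. N1 has C5 and S8 as its two neighbours, and S8 has N1 alone. And the alkyne? C6 carries one hydrogen, and C7 carries a tert-butyl group, bonded through its quaternary carbon.

Which atoms meet, then? C5-C7 joins the carbon with the phenyl ring to the carbon with the tert-butyl group. S8-C6 joins the sulfur to the carbon with the hydrogen. What do you get on the right? You get `CC(C)(C)[c:7]1[cH:6][s:8][n:1][c:5]1-c1cccc(F)c1`. Its new ring has five members: one nitrogen, one sulfur and three carbons. Go round that ring by its labels: C5, N1, S8, C6, C7, and back to C5.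

Look also at the two bonds that stay in place. C5-N1 and C7-C6 are each drawn triple on the left, and each is a ring bond on the right. Where do the groups end up? The phenyl ring stands on C5, right next to the tert-butyl group on C7, and the hydrogen on C6 stands next to S8. Does anything leave? No: every atom of both molecules ends up in the product.

Energies are electronic, at B3LYP-D3(BJ)/def2-SVP in the gas phase, counted from the complex of the two partners; how far a bond has come means the share made of its change in Wiberg bond order between the path's two ends. 20.9 kcal/mol up to the saddle point, -65.4 kcal/mol from end to end of the path. The saddle point in numbers: C5-C7 2.46 Å (bond order 0.22) and S8-C6 2.58 Å (bond order 0.28). There the two forming bonds have come 20% of their way on the mean; in its class, 205 steps computed alike, the median is 18% and eight of ten lie between 16% and 20%: this step lies at the upper edge of that span, within a point of its end. These steps split at their median reaction energy, -75.4 kcal/mol: the more downhill half has its saddle points at a median of 17%, the other half at 19%: in this class the bonds have come less far at the saddle points of the more downhill steps; this step is of the less downhill half. Three classes, computed alike and ordered by their median reaction energies, each with that median and, behind it, the median of how far the bonds have come at its saddle points: this step's own class, 205 steps: -75.4 kcal/mol, 18%; 2,117 steps of the kind a Claisen-type [3,3]-sigmatropic rearrangement of an allyl vinyl or allyl aryl ether, sulfide or amine: -16.3 kcal/mol, 44%; 284 steps of the kind a four-electron ring opening of a 1-azetine: -6.2 kcal/mol, 46%. On a next step of this step's class allow for 2 points to either side of the class's median: eight of ten or more of its steps lie within that; less far the more downhill that next step is. With the geometries unchanged, a better level, ωB97M-V/def2-TZVP, gives this step a reaction energy of -75.2 kcal/mol. At ωB97M-V/def2-TZVP the median reaction energy for this step's class would be about -83 kcal/mol in place of -75.4 kcal/mol.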